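Start with what you can read off the drawing. Here is the alkene, `C[C:3](C)=[CH:8]Oc1ccccc1`. C3 carries two methyl groups, and C8 carries one hydrogen and the phenoxy group, attached through its ether oxygen. Here is its partner, `[N-:5]=[N+:1]=[O:2]`, a chain of three atoms with N5 at one end, O2 at the other and N1 in the middle. N1 bears the formal positive charge and N5 the formal negative charge.

What can these two molecules do? Each end of the chain can reach each end of the double bond, and that gives you two choices. Along one, drawn as `[N-:5]=[N+:1]=[O:2].C[C:3](C)=[CH:8]Oc1ccccc1>>C[C:3]1(C)[N:5]=[N:1][O:2][C@H:8]1Oc1ccccc1`, O2-C8 and N5-C3 form. This is the methyl-bearing carbon at nitrogen path. Along the other, drawn as `[N-:5]=[N+:1]=[O:2].C[C:3](C)=[CH:8]Oc1ccccc1>>C[C:3]1(C)[O:2][N:1]=[N:5][C@@H:8]1Oc1ccccc1`, O2-C3 and N5-C8 form. This is the methyl-bearing carbon at oxygen path. Each choice closes a ring of five atoms. On either path C3-C8 drops to a single bond, and O2-N1 drops to a single bond as well.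

What might you guess from the drawing alone? Let us follow a forecaster who had only the structures. The forecaster reasoned that the phenoxy oxygen would donate into the double bond. It reasoned that C3 would then be the nucleophilic end of the alkene. The forecaster thought that N5 would be the electrophilic end of the chain. It reasoned that the matching pair would be N5 with C3, leaving O2 to bond to C8. The forecaster argued that the other pairing would be the wrong charge match. The forecaster expected that the methyl-bearing carbon at nitrogen path would have the lower barrier. It judged that the gap between the paths would be clear.

Now for the calculation: the level is ωB97M-V/def2-TZVP//B3LYP-D3(BJ)/def2-SVP in the gas phase, the energies are given in electronic energy and a barrier is counted from the separated molecules, unless something else is named. Which path has the lower barrier? The blind forecast that the methyl-bearing carbon at nitrogen path would have the lower barrier holds: the barrier in electronic energy above the separated molecules at ωB97M-V/def2-TZVP//B3LYP-D3(BJ)/def2-SVP in the gas phase on the methyl-bearing carbon at nitrogen path, 27.9 kcal/mol, is lower than that on the methyl-bearing carbon at oxygen path, 30.3 kcal/mol. As for the size of the gap, the blind forecast of 5.0 kcal/mol for the gap by which the methyl-bearing carbon at nitrogen path would lie below the other, both barriers taken in electronic energy above the separated molecules at ωB97M-V/def2-TZVP//B3LYP-D3(BJ)/def2-SVP in the gas phase, came out 2.6 kcal/mol too large. The methyl-bearing carbon at nitrogen path is favoured over the methyl-bearing carbon at oxygen path, of the paths computed, and the barrier in electronic energy above the separated molecules at ωB97M-V/def2-TZVP//B3LYP-D3(BJ)/def2-SVP in the gas phase of the methyl-bearing carbon at nitrogen path lies 2.4 kcal/mol below that of the methyl-bearing carbon at oxygen path.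

Now look at the saddle points themselves. By bond order is meant the Wiberg bond order in the IAO basis, by charge the IAO charge, at B3LYP-D3(BJ)/def2-SVP. What do the forming bonds look like? One saddle point shows lengths of 2.21 Å for O2-C8 and 2.00 Å for N5-C3 at the transition state of the methyl-bearing carbon at nitrogen path. Read those two bonds against each other: at the transition state of the methyl-bearing carbon at nitrogen path, O2-C8 is less advanced than N5-C3. The other saddle point shows lengths of 2.10 Å for O2-C3 and 2.06 Å for N5-C8 at the transition state of the methyl-bearing carbon at oxygen path. And where do both stand on their paths? The transition state is early in both paths.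

Next, the charges, and you can begin with the chain's oxygen. Turn to O2: the charge on O2 at the transition state of the methyl-bearing carbon at oxygen path, -0.31 e, is more positive than that at the transition state of the methyl-bearing carbon at nitrogen path, -0.35 e. Then take the two alkene carbons. One saddle point has a charge of 0.11 e on C8 at the transition state of the methyl-bearing carbon at nitrogen path and a charge of 0.03 e on C3. The other has a charge of 0.09 e on C3 at the transition state of the methyl-bearing carbon at oxygen path and a charge of 0.05 e on C8.

What about the two ring products? The reaction energy in electronic energy between the separate, relaxed molecules of the two sides at ωB97M-V/def2-TZVP//B3LYP-D3(BJ)/def2-SVP in the gas phase on the methyl-bearing carbon at oxygen path, -13.6 kcal/mol, is higher than that on the methyl-bearing carbon at nitrogen path, -18.0 kcal/mol. Now a second pair of barriers: the barrier in electronic energy above the separated molecules at B3LYP-D3(BJ)/def2-SVP in the gas phase on the methyl-bearing carbon at oxygen path, 24.3 kcal/mol, is higher than that on the methyl-bearing carbon at nitrogen path, 21.7 kcal/mol.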